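Seeing `[CH2:9]=[CH:2][C@@H:6](CCC)[O:4][C:5](=[CH2:1])OC` and `CCC/[CH:6]=[CH:2]/[CH2:9][CH2:1][C:5](=[O:4])OC` side by side, the forecaster thought of a single cyclic rearrangement without an intermediate. The drawn structures say what has to happen. C1-C9 forms between the two methylene ends, and O4-C6 breaks at the carbon that carries the propyl group. C5-O4 rises to a double bond, that of the ester carbonyl group, and C6-C2 rises to a double bond, the alkene of the product. C1-C5 drops to a single bond, and C2-C9 drops to a single bond. With labels the step is written `CCC[C@H:6]([CH:2]=[CH2:9])[O:4][C:5](OC)=[CH2:1]>>CCC/[CH:6]=[CH:2]/[CH2:9][CH2:1][C:5](OC)=[O:4]`. The reacting atoms form a ring of six atoms at the transition state, and the path treated is the chair.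

The forecaster reasoned that the methoxy group on C5 would act as a donor and would support positive character at that carbon while O4 departs. It reasoned that the barrier should therefore lie below that of an allyl vinyl ether without such a group. The forecaster assumed a small entropic cost for locking the chain into the chair, which it expected to add to the electronic barrier. For the geometry the forecaster expected both changing bonds to stand away from their end values, the forming one long and the breaking one stretched. The forecaster thought that the large driving force would pull the saddle point toward the reactant side in energy. It reasoned that the cyclic six-atom arrangement would nonetheless keep the geometry near the middle, and its guess was a central transition state.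

The optimised saddle point has a single imaginary frequency of 418i cm-1, and its geometry can be taken bond by bond. For the forming bond the structure shows C1-C9 measuring 2.52 Å at the transition state, against C1-C9 measuring 1.54 Å at the product end of the path. The blind forecast of 2.30 Å for C1-C9 at the transition state came out 0.22 Å too short. For the breaking bond the starting value is O4-C6 measuring 1.45 Å at the reactant end of the path, and at the saddle point the structure has O4-C6 measuring 1.87 Å at the transition state. On this second distance, the forecast of 2.00 Å for O4-C6 came out 0.13 Å too long, which counts as a hit.

The energy requires a convention: barriers are counted from the reactant at its lowest located minimum; unless something else is named they are given in free energy (low modes after Grimme, 1 atm), in the gas phase, at ωB97M-V/def2-TZVP//B3LYP-D3(BJ)/def2-SVP. The climb from `C=C[C@@H](CCC)OC(=C)OC` to the chair saddle point comes out as a 23.1 kcal/mol barrier in free energy (low modes after Grimme, 1 atm) above the reactant at its lowest located minimum at ωB97M-V/def2-TZVP//B3LYP-D3(BJ)/def2-SVP in the gas phase. As to this height, the blind forecast of 23.5 kcal/mol for the barrier in free energy (low modes after Grimme, 1 atm) above the reactant at its lowest located minimum at ωB97M-V/def2-TZVP//B3LYP-D3(BJ)/def2-SVP in the gas phase came out 0.4 kcal/mol too high, which counts as a hit. The calculation also gives a -35.1 kcal/mol reaction energy in free energy (low modes after Grimme, 1 atm) between the separate, relaxed molecules of the two sides at ωB97M-V/def2-TZVP//B3LYP-D3(BJ)/def2-SVP in the gas phase.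

What remains is how far the bonds have come at the saddle point, and here a second convention applies: charges are IAO charges and bond orders are Wiberg bond orders in the IAO basis, at B3LYP-D3(BJ)/def2-SVP. The two bonds that form and break show a bond order of 0.23 for C1-C9 at the transition state and a bond order of 0.47 for O4-C6. The four bonds that only change their order can be read in pairs. On the side of the ketene acetal the analysis yields a bond order of 1.31 for C5-O4 and a bond order of 1.51 for C1-C5; on the allyl side it yields a bond order of 1.27 for C6-C2 and a bond order of 1.65 for C2-C9. Expressed as progress, C1-C9 has made 23% of its change in bond order, while O4-C6 has made 47% of its change in bond order. The motion along the imaginary mode is shared between the same two bonds: O4-C6 makes up 63% of the stretching of the two forming and breaking bonds in the imaginary mode. Along the path the bonds change in one stage, and along the path C1-C9 lags behind O4-C6. On average the two forming and breaking bonds stand at 35% of their change in bond order at the transition state. Regarding the position of the saddle point on the path, the blind forecast that the transition state would be central does not hold: the saddle point is early.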